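The bonds to be made and broken can be read from the labelled reaction `COC(OC)[C:10](=[C:8]=[O:5])[C:2](C)=[O:4].C[C:7]#[CH:6]>>COC(OC)[c:10]1[c:8](=[O:5])[cH:6][c:7](C)[o:4][c:2]1C`. As drawn, from left to right, this step is a [4+2] cycloaddition of an alpha-oxoketene with an alkyne to a 4H-pyran-4-one. Two bonds form, O4-C7 and C8-C6; no bond breaks, and the other changes between the reacting atoms are changes of bond order. The oxoketene holds its reacting atoms in one chain: O4 is double-bonded to C2, C2 is singly bonded to C10, C10 is double-bonded to C8, and C8 is double-bonded to O5. C2 also bears a methyl group. C10 also bears a dimethoxymethyl group, whose carbon holds two methoxy groups and one hydrogen. C8 bears nothing beyond C10 and O5. The alkyne is propyne: C7 bears a methyl group, C6 bears a hydrogen, and a triple bond joins the two. O4-C7 forms at the methyl-bearing alkyne carbon, and C8-C6 forms at the terminal alkyne carbon. O4-C2 drops to a single bond, C10-C8 drops to a single bond, and C2-C10 rises to a double bond. C7-C6 is drawn as a triple bond on the left and as a double bond on the right. The product has a new six-membered ring of O4, C2, C10, C8, C6 and C7, with O4 as its one ring oxygen; in it C8 bears O5 as a carbonyl oxygen, C6 bears its hydrogen, C7 and C2 each bear a methyl group, and C10 bears the dimethoxymethyl group. Electronic energies in the gas phase, barriers from the separated molecules; both levels on geometries from B3LYP-D3(BJ)/def2-SVP. This step's barrier is 13.7 kcal/mol at B3LYP-D3(BJ)/def2-SVP and 17.9 kcal/mol at B3LYP-D3(BJ)/def2-TZVP: it moves by +4.2 kcal/mol. Of its class 127 steps are computed alike: for them that move has a median of +3.4 kcal/mol, and eight of ten lie between +2.9 kcal/mol and +4.1 kcal/mol: this step lies over the upper end of that span. The barrier at B3LYP-D3(BJ)/def2-SVP with the class's median added came within 0.7 kcal/mol of the barrier at B3LYP-D3(BJ)/def2-TZVP in eight of ten or more of these steps: allow for as much on a next step of the class. This step's own sum, 17.1 kcal/mol, misses its barrier at B3LYP-D3(BJ)/def2-TZVP by 0.8 kcal/mol: more than the allowance; without the median added the miss is 4.2 kcal/mol; this step is itself among the 127 steps counted.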